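`COc1ccc([C@H:3]([CH:7]=[CH2:8])[S:1][C:2]#[N:4])cc1`

On C3 of `[CH2:8]=[CH:7][C@H:3]([S:1][C:2]#[N:4])c1ccc(OC)cc1` sit four groups: a para-methoxyphenyl ring, a hydrogen, a vinyl group made of C7 and C8, and the sulfur S1. S1 is joined to C2, and C2 is joined to N4 by a triple bond, so the thiocyanate group hangs on C3 through sulfur. C8 is a bare methylene end with no substituent. In `COc1ccc(/[CH:3]=[CH:7]/[CH2:8][N:4]=[C:2]=[S:1])cc1` the aryl ring stays on C3, the chain now ends in a methylene group at C8, and that carbon carries nitrogen of the isothiocyanate group.

Which bonds have to change to get there? N4-C8 forms and S1-C3 breaks. C3-C7 rises to a double bond, C7-C8 drops to a single bond, C2-S1 rises to a double bond, and N4-C2 drops from a triple to a double bond. The reacting atoms S1, C2, N4, C8, C7 and C3 form a ring of six atoms at the transition state.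

What should these groups do to the shift? The forecaster reasoned that this cyclic shift would be concerted and pericyclic, with a single transition state and no intermediate. It concluded that the path should run in one stage. The forecaster thought that the para-methoxyphenyl ring would stabilise positive charge or radical-like character on C3 once sulfur departs. It reasoned that the benzylic and allylic S1-C3 bond would stretch easily. C8 should offer the incoming nitrogen no special help. Bond breaking should therefore run ahead of bond formation, with S1-C3 changing before N4-C8. The forecaster argued that the aryl group would lower the barrier markedly compared with the unsubstituted allyl thiocyanate. The product should gain a conjugated double bond and the isothiocyanate connectivity, which would make the step exothermic. The forecaster judged that exothermicity would pull the transition state toward the reactant side and the stretching of S1-C3 toward the middle, so it should be central.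

Where on the path does the transition state lie? For the energies, barriers are counted from the minimum at the reactant end of the path; unless something else is named they are given in electronic energy, in the gas phase, at B3LYP-D3(BJ)/def2-SVP. For the bonds, bond orders are Wiberg bond orders in the IAO basis. The transition state comes at 53% of the stretch of the path in which the bonds change. The pair to look at in the molecule there is N4-C8 and S1-C3: 53% into the stretch of the path in which the bonds change, the electronic energy at B3LYP-D3(BJ)/def2-SVP in the gas phase stands at 11.0 kcal/mol above the minimum at the reactant end of the path; N4-C8 is 2.26 Å long (bond order 0.23), S1-C3 is 2.75 Å long (0.24). As for the position of this saddle point, the blind forecast that the transition state would be central holds: judged by how far the bond changes have come, the transition state is central.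

How high does the molecule have to climb to reach it? The calculation arrives at a barrier in electronic energy above the minimum at the reactant end of the path at B3LYP-D3(BJ)/def2-SVP in the gas phase that comes to 11.0 kcal/mol. Beside it stands a barrier in electronic energy above the minimum at the reactant end of the path at ωB97M-V/def2-TZVP//B3LYP-D3(BJ)/def2-SVP in the gas phase that comes to 21.9 kcal/mol. The blind forecast of 21.0 kcal/mol for the barrier in electronic energy above the minimum at the reactant end of the path at B3LYP-D3(BJ)/def2-SVP in the gas phase was 10.0 kcal/mol too high.

Do the two bonds move as one event, and which of them moves first? The blind forecast that the path would run in one stage holds: along the path the bonds change in one stage. S1-C3 reaches half of its change at 32% of the stretch of the path in which the bonds change, and N4-C8 reaches half of its change at 68% of that stretch. On the sequence, the blind forecast that S1-C3 would change before N4-C8 along the path holds: along the path S1-C3 changes before N4-C8.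

What remains at the other end of the path? The thing to look at now is the product end of the stretch, with the same two bonds in view: 100% into the stretch of the path in which the bonds change, the electronic energy at B3LYP-D3(BJ)/def2-SVP in the gas phase stands at 6.3 kcal/mol below the minimum at the reactant end of the path; N4-C8 is 1.50 Å long (bond order 0.90), S1-C3 is 3.17 Å long (0.02).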